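In the reaction `C/[N+:5]([CH2-:2])=[CH:1]/[C:9](C)=O.C[CH:8]=[CH2:7]>>C[N:5]1[CH2:2][C@@H:8](C)[CH2:7][C@H:1]1[C:9](C)=O`, which bonds change, how large is the correction to the barrier, and what margin belongs to a further step of the same class?

On the left, C2 is a methylene end with a formal negative charge, bonded to N5. N5 carries a methyl group, the formal positive charge and a double bond to C1. C1 bears one hydrogen and an acetyl group, whose carbonyl carbon is C9. The partner is propene: C8 bears a methyl group and one hydrogen and is double-bonded to C7, a methylene end.

The step drawn here, read from left to right, is a 1,3-dipolar cycloaddition of an azomethine ylide to an alkene.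

Two bonds form. C1-C7 joins the acetyl-bearing carbon of the dipole to the methylene end of the alkene, and C2-C8 joins the methylene end of the dipole to the methyl-bearing carbon of the alkene. C7-C8 drops to a single bond, and so does C1-N5. The product `C[C:9](=O)[C@@H:1]1[CH2:7][C@H:8](C)[CH2:2][N:5]1C` has a new five-membered ring of N5, C2, C8, C7 and C1. In it N5 is neutral and bears its methyl group, C1 bears the acetyl group, C8 bears the methyl group, and C2 and C7 are ring methylene carbons. C1 and C8 are drawn as stereocentres.

Measured from the separated molecules, the two barriers share one level, B3LYP-D3(BJ)/def2-SVP, which also gave geometries and harmonic frequencies; each gas counts as ideal, 1 atm, 298.15 K; in this class two molecules meet at the saddle point. From electronic to Gibbs free energy a barrier adds three changes: zero-point energy, thermal enthalpy, and entropy times minus the temperature. This step shows 2.0 kcal/mol as electronic barrier and 16.2 kcal/mol in free energy, hence a correction of +14.2 kcal/mol. Two molecules become one unit at the saddle point, so free motion turns into vibration: the entropy term alone comes to +13.2 kcal/mol. The class is counted over 170 steps: their median correction is +14.3 kcal/mol, and four in five of them fall between +13.3 kcal/mol and +15.2 kcal/mol; the step told here lies inside that range. To estimate a further step of this class, add 14.3 kcal/mol to its electronic barrier and expect to be within 1.0 kcal/mol, as for at least four in five counted steps. Checked on this step itself: 16.3 kcal/mol from the rule, 16.2 kcal/mol from the calculation, a distance of 0.1 kcal/mol, inside the margin.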